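Which bonds have to be made and which broken between the labelled atoms of `O=c1o[cH:7][cH:5][cH:2][cH:8]1.[CH:1]#[CH:6]>>O=C1O[C@H:7]2[CH:5]=[CH:2][C@@H:8]1[CH:1]=[CH:6]2`? As drawn, from left to right, this step is a Diels-Alder reaction of a 2-pyrone with an alkyne. Two bonds have to be made: C8-C1 and C7-C6. Every pair of atoms bonded in the two reactants stays bonded in the product, and the changes among the old bonds are changes of order. The pyrone `O=c1[cH:8][cH:2][cH:5][cH:7]o1` is a six-membered ring of five carbons and one oxygen. Going round the ring from the ring oxygen, the atoms are C7, C5, C2, C8 and the carbonyl carbon, which joins the ring oxygen. C7 bears the ring oxygen and one hydrogen, C8 bears the carbonyl carbon and one hydrogen, and C5 and C2 each bear one hydrogen. Written with localised bonds, the ring has C5-C7 and C8-C2 as double bonds, with C2-C5 as the single bond between them. The other molecule, `[CH:1]#[CH:6]`, is the bare alkyne: C1 and C6 each carry one hydrogen and are joined by the triple bond C1-C6. C8 bonds to C1, and C7 bonds to C6. C5-C7 drops to a single bond, C8-C2 drops to a single bond, and C2-C5 rises to a double bond. C1-C6 stands as a double bond in the product. The product `O=C1O[C@H:7]2[CH:5]=[CH:2][C@@H:8]1[CH:1]=[CH:6]2` has a new six-membered carbon ring, made of C7, C5, C2, C8, C1 and C6, and the carbonyl carbon and ring oxygen of the old ring now span C8 and C7 as a bridge. C7 and C8 are the two bridgeheads, each with one hydrogen and each drawn with defined stereochemistry. On geometries from B3LYP-D3(BJ)/def2-SVP throughout: electronic energies in the gas phase, with barriers from the separated molecules. Between B3LYP-D3(BJ)/def2-SVP and ωB97M-V/def2-TZVP this step's barrier moves by +3.7 kcal/mol: from 19.6 kcal/mol to 23.3 kcal/mol. The 77 steps of its class computed alike show +4.7 kcal/mol in the median for that change, eight of ten between +4.0 kcal/mol and +8.1 kcal/mol: this step lies under the lower end of that span. What to allow for on a next step of this class computed alike: 3.4 kcal/mol around the barrier at B3LYP-D3(BJ)/def2-SVP with the class's median added, as in eight of ten or more of these steps. On this step itself 19.6 kcal/mol with the median added gives 24.3 kcal/mol, 1.0 kcal/mol from the 23.3 kcal/mol at ωB97M-V/def2-TZVP: within that allowance; the allowance is the longer of the span's two sides, so a step beyond the span's nearer end can still lie within the allowance; without the median added the miss is 3.7 kcal/mol; this step is one of the 77 steps counted.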